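Note to self, start with what hangs on the ring: in `CC(=O)[C@@H:8]1[O:4][CH:5]=[C:1]1C` an acetyl group sits on C8 and a methyl group on C1, while C5 carries one hydrogen. The other side of the arrow is `CC(=O)/[CH:8]=[C:1](\C)[CH:5]=[O:4]`, an isomer of the ring compound that keeps the acetyl and methyl groups. The step drawn here, read from left to right, is a four-electron ring opening of a 2H-oxete.

The ring has four atoms, in the order C8, O4, C5, C1 around it. O4 is its one oxygen, joined by single bonds to C8 and to C5, and C5 and C1 share the ring's double bond. C8 is the one saturated ring carbon and the one stereocentre: it holds O4, C1, a hydrogen and the carbonyl carbon of the acetyl group. That carbonyl stands right next to the reacting atoms, and its bonds are the same in both drawings. The methyl group on C1 is also the same on both sides. No hydrogen moves from one atom to another, and nothing enters or leaves.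

Four bonds change between the two drawings, and no new pair of atoms becomes bonded. O4-C8 breaks, which opens the ring. O4-C5 rises to a double bond. C1-C8 rises to a double bond. C5-C1 drops to a single bond. What is new in the open chain is an aldehyde group made of C5 and O4, attached to C1, and an alkene carbon at C8 in place of the stereocentre. As drawn, the acetyl and methyl groups stand cis across C1-C8.

Both barriers are electronic energies in the gas phase, counted from the reactant at its lowest located minimum, on geometries from B3LYP-D3(BJ)/def2-SVP. This step's barrier is 27.0 kcal/mol at B3LYP-D3(BJ)/def2-SVP and 25.8 kcal/mol at B3LYP-D3(BJ)/def2-TZVP: it moves by -1.2 kcal/mol. In its class, 206 steps computed alike, the same change comes to -1.8 kcal/mol in the median and to between -2.4 kcal/mol and -1.3 kcal/mol in eight of ten: this step lies over the upper end of that span. In eight of ten or more of these steps the class's median, added to the barrier at B3LYP-D3(BJ)/def2-SVP, gave the barrier at B3LYP-D3(BJ)/def2-TZVP to within 0.6 kcal/mol: on a next step of the class computed alike allow for that much. On this step itself 27.0 kcal/mol with the median added gives 25.2 kcal/mol, 0.6 kcal/mol from the 25.8 kcal/mol at B3LYP-D3(BJ)/def2-TZVP: within that allowance.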